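Exam question: follow the reaction of the triazine `NC(=O)c1nccnn1` with the terminal alkyne `C#CCc1cccc(F)c1` along its path, and say which bonds change, in what sequence, and how high the barrier is.

The step as drawn is `NC(=O)[c:2]1nc[cH:8][n:3][n:9]1.Fc1cccc(C[C:1]#[CH:4])c1>>NC(=O)[c:2]1nc[cH:8][c:1](Cc2cccc(F)c2)[cH:4]1.[N:3]#[N:9]`. In the six-membered ring of `NC(=O)[c:2]1nc[cH:8][n:3][n:9]1`, C2 carries the carboxamide group and is bonded to N9, while C8 carries a hydrogen and is bonded to N3. N3 and N9 are bonded to each other, and they link C2 to C8 along one side of the ring. The other side runs from C2 through a ring nitrogen and a ring carbon to C8. In `Fc1cccc(C[C:1]#[CH:4])c1`, C4 is the alkyne carbon with the hydrogen, and C1 carries a methylene group that leads to a benzene ring bearing fluorine.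

Two bonds form, C2-C4 and C8-C1. Two bonds break, C2-N9 and N3-C8. N3 and N9 leave as dinitrogen, `N#N`. C4 and C1 now bridge C2 and C8, so a new six-membered ring closes in `NC(=O)[c:2]1[cH:4][c:1](Cc2cccc(F)c2)[cH:8]cn1`, with one nitrogen in it. The carboxamide group stays on C2 and the methylene group stays on C1.

The step drawn here, read from left to right, is a Diels-Alder reaction of a triazine or pyridazine with an alkyne in which dinitrogen leaves in the same kinetic step. From the saddle point the path followed at this level leads down to the aromatic ring and dinitrogen and passes the bicyclic adduct's geometry without stopping at a minimum.

For the numbers in this answer, unless something else is named, an energy here is an electronic energy at B3LYP-D3(BJ)/def2-SVP in the gas phase and a barrier is counted from the complex of the two partners. Throughout, the bond orders are of Wiberg's kind, in the IAO basis and the charges are IAO charges. The atoms to watch are the pairs C2 with C4 and C8 with C1, along with the ring bonds at C2 and C8. On the computed path, at 2% of the stretch of the path in which the bonds change, the electronic energy at B3LYP-D3(BJ)/def2-SVP in the gas phase is 19.7 kcal/mol above the complex of the two partners, with C2-C4 at 2.41 Å (bond order 0.11), C8-C1 at 2.51 Å (0.09), C2-N9 at 1.35 Å (1.36), N3-C8 at 1.34 Å (1.42).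

Where does the transition state lie? The transition state is reached at 17% of the stretch of the path in which the bonds change. This saddle point gives a barrier of 27.2 kcal/mol in electronic energy above the complex of the two partners at B3LYP-D3(BJ)/def2-SVP in the gas phase. Beside it stands a barrier of 27.0 kcal/mol in electronic energy above the complex of the two partners at ωB97M-V/def2-TZVP//B3LYP-D3(BJ)/def2-SVP in the gas phase.

How far have the bonds come at that point? Judged by how far the bond changes have come at the transition state, 20% on average (under 40% early, over 60% late), the transition state is early; the per cent of the stretch says where it lies on the way, which is another measure.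

Do C2-C4 and C8-C1 change as a pair? Along the path C2-C4 and C8-C1 change together, and C2-C4 has made half of its change by 29% of the stretch of the path in which the bonds change, while C8-C1 has made half of its change by 31% of that stretch.

How do C2-N9 and N3-C8 stand against the two new bonds? Along the path C2-C4 changes before C2-N9, and along the path C8-C1 changes before N3-C8. For the bonds that break, C2-N9 has made half of its change by 64% of the stretch of the path in which the bonds change, and N3-C8 has made half of its change by 66% of that stretch. The path runs in two stages through a single transition state, with no minimum between them.

The atoms to read now are C2 with N9 and N3 with C8. Next, at 74% of the stretch of the path in which the bonds change, the electronic energy at B3LYP-D3(BJ)/def2-SVP in the gas phase is 26.2 kcal/mol below the complex of the two partners, with C2-C4 at 1.46 Å (bond order 1.13), C8-C1 at 1.47 Å (1.11), C2-N9 at 1.88 Å (0.46), N3-C8 at 1.80 Å (0.54).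

The path goes on beyond the point at 74% of that stretch: the energy there is still 71.2 kcal/mol above the minimum at the product end of the path. The step as a whole has a -97.4 kcal/mol reaction energy in electronic energy between the minima at the two ends of the path at B3LYP-D3(BJ)/def2-SVP in the gas phase.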